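Note to self, groups before anything else: `COC(=O)C[C:9]#[N+:3][N-:4]/[C:7](OC)=[N:2]/C>>COC(=O)C[c:9]1[n:2](C)[c:7](OC)[n:4][n:3]1`. C9 carries a methylene group, and that methylene leads on to the methyl ester group. N2 carries a methyl group. C7, the carbon between N2 and N4, carries a methoxy group. N3 holds the formal plus charge and N4 the formal minus charge, and the product drawing has neither charge. The step drawn here, read from left to right, is a ring closure of an N-imidoyl nitrile imine to a 4H-1,2,4-triazole.

The product has a five-membered ring. The drawing shows one new bond, C9-N2, and no bond breaks. The chain between the two ends gets redrawn as well: C9-N3 is a triple bond in the reactant and a ring bond in the product, C7-N2 drops to a single bond, and N4-C7 gains double-bond character.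

Questions for the saddle point. How close are C9 and N2 there? How far has the new bond come, and where do the chain bonds stand at that moment? Does charge pass between the two ends? Then: how high is the climb, and where does the step end?

Bookkeeping for what comes next: bond orders are Wiberg bond orders in the IAO basis and charges are IAO charges, at B3LYP-D3(BJ)/def2-SVP.

The optimised saddle point has C9-N2 measuring 2.48 Å at the transition state, against C9-N2 measuring 1.38 Å at the product end of the path. C9-N2 stands at 10% of its change in bond order at the transition state, with a C9-N2 bond order of 0.17. The chain shows an N4-C7 bond order of 1.11, a C9-N3 bond order of 2.19 and a C7-N2 bond order of 1.66. This is an early transition state.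

On the charge question, the calculation has 0.04 e on C9 at the reactant end of the path and -0.41 e on N2. Beside these stand 0.11 e on C9 at the transition state and -0.39 e on N2.

Now the energies, and the convention for them: unless something else is named, an energy here is an electronic energy at B3LYP-D3(BJ)/def2-TZVP on geometries from B3LYP-D3(BJ)/def2-SVP in the gas phase and a barrier is counted from the minimum at the reactant end of the path. The climb comes out as a 4.8 kcal/mol barrier at B3LYP-D3(BJ)/def2-TZVP//B3LYP-D3(BJ)/def2-SVP in the gas phase, in electronic energy, above the minimum at the reactant end of the path. The step closes with a -54.6 kcal/mol reaction energy at B3LYP-D3(BJ)/def2-TZVP//B3LYP-D3(BJ)/def2-SVP in the gas phase, in electronic energy, between the minima at the two ends of the path. On the same geometries the more reliable ωB97M-V/def2-TZVP gives this step a reaction energy of -63.9 kcal/mol.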